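`CCC(=O)[N-:1][N+:5](C)=[CH2:2].COC[C:6]#[CH:9]>>CCC(=O)[N:1]1[N:5](C)[CH2:2][CH:9]=[C:6]1COC`

`CCC(=O)[N-:1][N+:5](C)=[CH2:2].c1csc([C:6]#[CH:9])c1>>CCC(=O)[N:1]1[N:5](C)[CH2:2][CH:9]=[C:6]1c1cccs1`

Each of the two reactions drawn here, read from left to right, is a 1,3-dipolar cycloaddition of an azomethine imine to an alkyne.

Same in both: the azomethine imine. It is an open chain of three heavy atoms, N1, N5 and C2. N1 has the formal negative charge and is bonded to the carbonyl carbon of a propanoyl group. N5 has the formal positive charge and a methyl group. C2 is a methylene end, double-bonded to N5. Also the same: the alkyne is terminal, with C9 as the end carbon holding its hydrogen and C6 as the inner carbon.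

Bond changes, told once for both members: C2-C9 forms and N1-C6 forms, so the three atoms of the imine and the two of the alkyne close a five-membered ring. C2-N5 drops to a single bond and C9-C6 drops to a double bond. Nothing breaks outright.

The one thing changed is the group on C6, which puts it directly on a reacting atom, one that gains a bond to N1. In the methoxymethyl member, that group is a methylene carrying an ether oxygen with a methyl on it. In the 2-thienyl member, it is a thiophene ring, attached through the ring carbon next to sulfur. In each product, the propanoyl group stays on N1, the methyl on N5, and the changed group on C6, with C2 as the ring methylene between N5 and C9.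

Gaps of 1.0 kcal/mol or less are left uncalled; the two barriers have the same kind of zero: the separated molecules; all barriers here are electronic energies in the gas phase; the energies at both levels rest on the geometries optimised at B3LYP-D3(BJ)/def2-SVP.

The methoxymethyl member's barrier stands at 6.4 kcal/mol and the 2-thienyl member's at 5.0 kcal/mol at B3LYP-D3(BJ)/def2-SVP; the gap is 1.4 kcal/mol, and the lower barrier is the 2-thienyl member's.

The methoxymethyl member comes to a barrier of 11.6 kcal/mol at ωB97M-V/def2-TZVP, the 2-thienyl member to one of 12.0 kcal/mol: 0.4 kcal/mol apart, and so too close to call.

Between B3LYP-D3(BJ)/def2-SVP and ωB97M-V/def2-TZVP the two barriers move by +5.2 kcal/mol (the methoxymethyl member) and +7.0 kcal/mol (the 2-thienyl member): the gap (the 2-thienyl member's barrier less the methoxymethyl member's) goes from -1.4 kcal/mol to +0.4 kcal/mol and so moves by 1.8 kcal/mol.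

Across 150 counted pairs of 171 reactions in this class, a barrier's move has a median size of 5.2 kcal/mol, a gap's move one of 0.3 kcal/mol, and eight of ten gaps move by no more than 0.8 kcal/mol; the order that is called at B3LYP-D3(BJ)/def2-SVP, in 104 pairs, stands at ωB97M-V/def2-TZVP in 97, is turned round in none and is too close to call in 7; this pair is among those counted.

With a further pair of the class in view, the estimate of the gap at ωB97M-V/def2-TZVP is the gap at B3LYP-D3(BJ)/def2-SVP, to within 0.8 kcal/mol in eight cases of ten; against a gap's 0.3 kcal/mol, a barrier's own median move is 5.2 kcal/mol: twice as much or more; what is counted is what the change of level does to a pair's gap, not the error of either level.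

This pair's own move of the gap, 1.8 kcal/mol, lies beyond the 0.8 kcal/mol that covers eight cases of ten; and the order that is called at B3LYP-D3(BJ)/def2-SVP cannot be called at ωB97M-V/def2-TZVP.

How often such an estimate holds was counted on some computed cases of the class; for further cases it may hold less often.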